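`C[C:7](=[CH2:3])[C-:2](C1CC1)[N+:6](C)=[CH2:9]`

What does exchanging the cyclopropyl group on C2 for a dimethoxymethyl group do to the barrier and the transition state of this ring closure?

The answer starts from the two reactions as drawn, the cyclopropyl member `C[C:7](=[CH2:3])[C-:2](C1CC1)[N+:6](C)=[CH2:9]>>C[C:7]1=[C:2](C2CC2)[N:6](C)[CH2:9][CH2:3]1` and the dimethoxymethyl member `COC(OC)[C-:2]([C:7](C)=[CH2:3])[N+:6](C)=[CH2:9]>>COC(OC)[C:2]1=[C:7](C)[CH2:3][CH2:9][N:6]1C`. In both reactants C2 carries the formal negative charge and N6 the formal positive charge. C2 is bonded to C7 and N6. C7 bears a methyl group and the methylene end C3, and N6 bears a methyl group and the methylene end C9. The group on C2 is the one thing that varies. C9-C3 forms between the two methylene ends. Each product holds a five-membered ring with one nitrogen atom. As drawn, C2-C7 rises to a double bond, C7-C3 drops to a single bond and N6-C9 drops to a single bond. The varied group thus stands on one end of C2-C7, and C2 is neither end of C9-C3.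

Does a change at this position reach the barrier? Does it reach the new bond at the transition state, or the energy of the whole step?

For the energies, the level is ωB97M-V/def2-TZVP//B3LYP-D3(BJ)/def2-SVP in the gas phase, the energies are given in electronic energy and a barrier is counted from the reactant at its lowest located minimum, unless something else is named. In the calculation, from the dimethoxymethyl member to the cyclopropyl member the barrier in electronic energy above the reactant at its lowest located minimum at ωB97M-V/def2-TZVP//B3LYP-D3(BJ)/def2-SVP in the gas phase goes up by 1.2 kcal/mol, from 7.1 kcal/mol to 8.3 kcal/mol.

Now the saddle point of each member. The bond to look at is C9-C3, which closes the ring. How long is it in each member? In the optimised structures, C9-C3 at the transition state of the dimethoxymethyl member, 2.44 Å, and that bond at the transition state of the cyclopropyl member, 2.47 Å, are about the same.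

How far has each member come along its path at that point? For the progress of the bonds, by bond order is meant the Wiberg bond order in the IAO basis, at B3LYP-D3(BJ)/def2-SVP. At the two saddle points, the transition state is early in both members.

Where does the step end? Both products carry the new ring and differ only in the group on C2. For the whole step, the reaction energy in electronic energy between the reactant and the product, each at its lowest located minimum at ωB97M-V/def2-TZVP//B3LYP-D3(BJ)/def2-SVP in the gas phase for the dimethoxymethyl member, -49.6 kcal/mol, and that for the cyclopropyl member, -49.3 kcal/mol, are about the same.

One further look goes to the level of the geometries, where the barrier in electronic energy above the reactant at its lowest located minimum at B3LYP-D3(BJ)/def2-SVP in the gas phase for the dimethoxymethyl member, 7.5 kcal/mol, and that for the cyclopropyl member, 8.4 kcal/mol, are about the same.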